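I start with the ring in which the bonds change, and I read it off the reaction as drawn: `F[B-:9](F)([CH2:2][CH:6]=[CH2:3])[N+:7](C1CC1)=[CH2:4]>>F[B:9](F)[N:7](C1CC1)[CH2:4][CH2:3][CH:6]=[CH2:2]`. At the saddle point the reacting atoms form a ring of six: B9, N7, C4, C3, C6 and C2. The shape is a chair.

Now the drawn reactant. B9 carries two fluorines, C2 and N7. B9 has the formal negative charge, N7 the formal positive one. N7 is double-bonded to C4. C2 is joined to C6, and C6 is double-bonded to C3. Now the drawn product. B9 keeps its fluorines and N7, and both formal charges are gone. C4 is now joined to C3.

I commit to the bond changes. C3-C4 forms. C2-B9 breaks. N7-C4 drops to a single bond. C3-C6 drops to a single bond. C6-C2 rises to a double bond. As drawn, from left to right, this step is a transfer of the allyl group from boron to the imine carbon within the adduct of an allylborane with an imine, over a ring of six, giving an aminoborane.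

I fix the ground next. The saddle point and the minima on both sides were optimised at B3LYP-D3(BJ)/def2-SVP. Every other level I use is a single point on those geometries. Two questions stay open. How high is the saddle point at each level? How large is the shift from one level to another?

What follows is electronic energy at B3LYP-D3(BJ)/def2-SVP in the gas phase, with each barrier counted from the reactant at its lowest located minimum, wherever nothing else is named.

I begin with the geometry's own level. The climb comes to a barrier of 6.6 kcal/mol above the reactant at its lowest located minimum, in electronic energy at B3LYP-D3(BJ)/def2-SVP in the gas phase. For the whole step the calculation has a -24.6 kcal/mol reaction energy between the reactant and the product, each at its lowest located minimum, in electronic energy at B3LYP-D3(BJ)/def2-SVP in the gas phase.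

Next I keep the basis set and change the functional. On those geometries the climb comes to a barrier of 8.3 kcal/mol above the reactant at its lowest located minimum, in electronic energy at ωB97X-D/def2-SVP//B3LYP-D3(BJ)/def2-SVP in the gas phase. For the whole step those geometries yield a -27.5 kcal/mol reaction energy between the reactant and the product, each at its lowest located minimum, in electronic energy at ωB97X-D/def2-SVP//B3LYP-D3(BJ)/def2-SVP in the gas phase. Going from B3LYP-D3(BJ)/def2-SVP to ωB97X-D/def2-SVP//B3LYP-D3(BJ)/def2-SVP, in electronic energy in the gas phase, raises the barrier, counted from the reactant at its lowest located minimum, by 1.7 kcal/mol.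

Now I keep the functional and change the basis set. On the same geometries the climb is a barrier of 9.7 kcal/mol above the reactant at its lowest located minimum, in electronic energy at ωB97X-D/6-311+G(d,p)//B3LYP-D3(BJ)/def2-SVP in the gas phase. For the whole step the same geometries yield a -25.8 kcal/mol reaction energy between the reactant and the product, each at its lowest located minimum, in electronic energy at ωB97X-D/6-311+G(d,p)//B3LYP-D3(BJ)/def2-SVP in the gas phase. Going from B3LYP-D3(BJ)/def2-SVP to ωB97X-D/6-311+G(d,p)//B3LYP-D3(BJ)/def2-SVP, in electronic energy in the gas phase, raises the barrier, counted from the reactant at its lowest located minimum, by 3.1 kcal/mol.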